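How high is the barrier when an aryl radical closes onto its own allyl group? Let us write the step down: `c1(Cc2ccccc2)c(OC)c(c([c:7]c1N(C[CH:8]=[CH2:4])C(=O)CSC(=S)N1CCN(CC1)C(OC(C)(C)C)=O)OC)OC>>N1(CCN(C(=O)OC(C)(C)C)CC1)C(=S)SCC(N1C[C@H:8]([CH2:4])[c:7]2c1c(c(c(OC)c2OC)OC)Cc1ccccc1)=O`. As drawn, the step is an attack of an aryl radical on an allyl group that makes a five-membered ring. We read the reactant slowly. C7 is the ring carbon with the open valence, and it has no substituent. One of its neighbours carries a methoxy group; the other carries the nitrogen. Next to that nitrogen-bearing carbon sits the carbon with the benzyl group. The nitrogen holds the allyl group and a carbonyl group with a sulfur-bearing chain. Inside the allyl group, C8 is the inner alkene carbon, bonded to a methylene on nitrogen, and C4 is the terminal carbon, bearing only hydrogens. In the product, a five-membered ring holds the nitrogen and two carbons of the benzene ring. One bond forms, C8-C7, and C4-C8 becomes a single bond; C4 becomes a methylene group with the open valence. So we have two questions for the saddle point. How far apart are C8 and C7 there? And how much has C4-C8 stretched? The transition state shows C8-C7 at 2.24 Å in the transition state, beside C4-C8 measuring 1.35 Å at the transition state. Against these we set a C4-C8 distance of 1.32 Å at the path's reactant end. Two lengths complete the board: a C8-C7 distance of 1.52 Å at the product end and a C4-C8 distance of 1.48 Å at the path's product end. Now to the energies, for which we fix the setting: gas-phase electronic energy, with barriers counted from the starting minimum. Behind both energies and geometries stands OrbMol v2, which is a neural network potential. The ring closure faces an 8.7 kcal/mol barrier. And where does the step land? We write down a -26.1 kcal/mol reaction energy, from one end of the path to the other. A single starting conformer underlies the barrier. The potential stands in for ωB97M-V with def2-TZVPD.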